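The step as drawn for the methyl member is `C[C:6]([CH:2]=[CH2:9])=[CH2:5].O=C1C=C(Br)C(=O)[CH:3]=[CH:8]1>>C[C:6]1=[CH:2][CH2:9][C@H:8]2C(=O)C=C(Br)C(=O)[C@H:3]2[CH2:5]1`. Two bonds form, C9-C8 and C5-C3, and they tie the two ends of the diene, C9 and C5, to C8 and C3 of the dienophile's ring. C2-C6 rises to a double bond, while C9-C2, C6-C5 and C8-C3 drop to single bonds. Two carbonyl groups stand next to C8 and C3, and the bromine sits on the other double bond of that ring.

What is changed? The chloro member has the diene `[CH2:9]=[CH:2][C:6](=[CH2:5])Cl` in place of `[CH2:9]=[CH:2][C:6](=[CH2:5])C`, and the dienophile `O=C1C=CC(=O)C(Br)=C1` stays as it is. The group that varies sits on C6. That atom takes part in neither of the forming bonds, but it is bonded to C5, which does, and to C2.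

What should this one group do to the barrier? The forecaster reasoned that the step would depend on a flow of electrons from the diene into the dienophile. It expected the methyl group to act as a weak donor and to feed density to C5 and C9. The forecaster judged that the chloro group would act as a net acceptor and would leave those carbons less nucleophilic. The forecaster expected the methyl member to have the lower barrier, and it guessed a size for the gap.

The level is ωB97M-V/def2-TZVP//B3LYP-D3(BJ)/def2-SVP in the gas phase and the energies are given in electronic energy, unless something else is named; a barrier is counted from the separated molecules. On the order of the two barriers, the blind forecast that the methyl member would have the lower barrier holds: the barrier in electronic energy above the separated molecules at ωB97M-V/def2-TZVP//B3LYP-D3(BJ)/def2-SVP in the gas phase for the methyl member, 11.7 kcal/mol, is lower than that for the chloro member, 13.3 kcal/mol. The blind forecast of 2.0 kcal/mol for the gap by which the methyl member would lie below the other, both barriers taken in electronic energy above the separated molecules at ωB97M-V/def2-TZVP//B3LYP-D3(BJ)/def2-SVP in the gas phase, came out 0.4 kcal/mol too large, which counts as a hit. Set side by side, the barrier in electronic energy above the separated molecules at ωB97M-V/def2-TZVP//B3LYP-D3(BJ)/def2-SVP in the gas phase of the chloro member lies 1.6 kcal/mol above that of the methyl member.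

What do the two transition states look like? The calculation has the reacting atoms of each member in a ring of six atoms, endo, with the rest of the dienophile's ring, the one that holds C8 and C3, pointing towards C2 and C6.

How far have the forming bonds come? By bond order is meant the Wiberg bond order in the IAO basis, by charge the IAO charge, at B3LYP-D3(BJ)/def2-SVP. The bond next to the changed group is C5-C3, and C9-C8 sits at the opposite end of the diene. C9-C8 at the transition state of the methyl member, 2.26 Å, and C5-C3, 2.24 Å, are about the same. C5-C3 and C9-C8 are about equally far along at the transition state of the methyl member. Turning to the chloro member, C9-C8 at the transition state of the chloro member, 2.25 Å, and C5-C3, 2.24 Å, are about the same.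

Where on the path do these structures stand? The transition state is early in both members. Looking across the reacting atoms, the two members are about the same in the C9-C8 distance, the C5-C3 distance, the charge on C9, the charge on C5, the charge on C8 and the charge on C3, all at the transition state.

Where does the step end? The methyl member arrives at `CC1=CC[C@H]2C(=O)C=C(Br)C(=O)[C@H]2C1` and the chloro member at `O=C1C(Br)=CC(=O)[C@@H]2CC=C(Cl)C[C@H]12`, each with a new six-membered ring. Between these products and their starting molecules, the reaction energy in electronic energy between the separate, relaxed molecules of the two sides at ωB97M-V/def2-TZVP//B3LYP-D3(BJ)/def2-SVP in the gas phase for the methyl member, -46.0 kcal/mol, and that for the chloro member, -45.8 kcal/mol, are about the same.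

One view of the barriers remains, from the method of the geometries: the barrier in electronic energy above the separated molecules at B3LYP-D3(BJ)/def2-SVP in the gas phase for the chloro member, 6.1 kcal/mol, is higher than that for the methyl member, 4.5 kcal/mol.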